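What path does the addition of formaldehyde to this ketene take, and how high is its barrier?

In `CC(=O)OC[C:5](=[C:4]=[O:1])[C:7](C)=[O:10].[CH2:2]=[O:8]>>CC(=O)OC[C:5]1=[C:7](C)[O:10][CH2:2][O:8][C:4]1=[O:1]`, C5 carries a methylene group bearing an acetate ester, C4 is the ketene carbon with O1 on it, and C7 is a ketone carbon bearing a methyl group and O10. Formaldehyde brings C2 and O8, joined by a double bond. Two bonds form, O10-C2 and C4-O8. C2-O8 drops to a single bond, O10-C7 drops to a single bond, C5-C4 drops to a single bond, and C7-C5 rises to a double bond. The drawn product `CC(=O)OCC1=C(C)OCOC1=O` has a six-membered ring. The step drawn here, read from left to right, is a [4+2] cycloaddition of an alpha-oxoketene with a carbonyl compound to a 1,3-dioxin-4-one.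

From the structures one would expect the two new bonds to form unequally. The forecaster reasoned that C4 was a strongly electrophilic site ready for the lone pairs of O8. It judged O10 a weak nucleophile and C2 only a moderate electrophile. The forecaster concluded that C4-O8 would change before O10-C2. It expected one transition state and no intermediate, with O10-C2 closing continuously once C4-O8 was committed. The forecaster argued that this transition state should count as central because one bond would be far along and the other barely started. It reasoned that the strong release of energy and the high reactivity of such ketenes toward carbonyl partners should mean a low barrier.

For the path itself, the level is B3LYP-D3(BJ)/def2-SVP in the gas phase and the energies are given in electronic energy, unless something else is named; a barrier is counted from the complex of the two partners. The bond orders are of Wiberg's kind, in the IAO basis and the charges are IAO charges. The atoms to watch are O10, C2, C4 and O8: at 25% of the stretch of the path in which the bonds change the electronic energy at B3LYP-D3(BJ)/def2-SVP in the gas phase is 6.3 kcal/mol above the complex of the two partners, with O10-C2 at 2.21 Å (bond order 0.15), C4-O8 at 2.23 Å (0.13).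

Where does the transition state lie? The transition state comes at 31% of the stretch of the path in which the bonds change. On its position, the blind forecast that the transition state would be central does not hold: the two forming bonds have made 17% of their change in bond order at the transition state, on average: by that measure (under 40% early, over 60% late) it is early; where it lies on the way, in per cent of the stretch, is another measure.

How high is the barrier? The calculation puts the transition state at a barrier in electronic energy above the complex of the two partners at ωB97M-V/def2-TZVP//B3LYP-D3(BJ)/def2-SVP in the gas phase that comes to 9.7 kcal/mol. Beside it stands a barrier in electronic energy above the complex of the two partners at B3LYP-D3(BJ)/def2-SVP in the gas phase that comes to 6.4 kcal/mol. The blind forecast of 13.0 kcal/mol for the barrier in electronic energy above the complex of the two partners at B3LYP-D3(BJ)/def2-SVP in the gas phase was 6.6 kcal/mol too high.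

Do the two new bonds change together or one after the other? At the transition state, O10-C2 and C4-O8 are about equally far along. That is more even than the forecaster's guess that one bond would be far along and the other barely started. O10-C2 is half changed at 61% of the stretch of the path in which the bonds change. C4-O8 is half changed at 61% of that stretch. The blind forecast that C4-O8 would change before O10-C2 along the path stays open: the calculation does not settle it. As for the shape of the path, the forecast that the path would run in one stage holds: the path has a single stage.

At a further point, the atoms to look at are again O10, C2, C4 and O8: at 76% of the stretch of the path in which the bonds change the electronic energy at B3LYP-D3(BJ)/def2-SVP in the gas phase is 11.2 kcal/mol below the complex of the two partners, with O10-C2 at 1.68 Å (bond order 0.69), C4-O8 at 1.60 Å (0.70).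

At 76% of that stretch the path is not yet at its end: the energy there lies 21.6 kcal/mol above the minimum at the product end of the path. The whole step comes to a -32.8 kcal/mol reaction energy in electronic energy between the minima at the two ends of the path at B3LYP-D3(BJ)/def2-SVP in the gas phase.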